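`C[CH:8](C)[N:6](N)C[CH:3]=[O:5]`

Begin with only the two drawings in view and no number at hand. The forecaster pictured the isopropyl group on C8 wandering from nitrogen to oxygen. It reasoned that the lone pair on N6 would add to the carbonyl carbon C3 during that migration. Look at the drawings yourself. The starting molecule is `C[CH:8](C)[N:6](N)C[CH:3]=[O:5]` and the product is `C[CH:8](C)[O:5][CH:3]1C[N:6]1N`. N6-C3 forms, C8-O5 forms, C8-N6 breaks, and the product carries a three-membered ring made of N6, C3 and the methylene carbon between them.

How costly should that be? The forecaster expected a costly step. It reasoned that the small ring would be hard to close and that the aldehyde carbon would have to pyramidalise as the nitrogen came in. It thought that a secondary carbon could pass between two heteroatoms only in a rather ionic arrangement, and it pictured C8 carrying partial positive charge there. The forecaster argued that the amino group on N6 would help the nitrogen attack, but it judged that this help could not remove the cost of three bond changes meeting on four atoms.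

What about the geometry? The forecaster expected the bond from C8 to N6 to be stretched a good way, since it pictured the migrating group as cation-like. It reasoned that the ring bond from N6 to C3 should be only partly made. From a breaking bond that had gone a long way and a ring bond still incomplete, it concluded that the transition state would be central.

Now turn to the computed saddle point, where the reacting atoms N6, C3, O5 and C8 form a ring of four atoms. Take the ring bond to begin with. The optimised structure has N6-C3 measuring 1.51 Å at the transition state, against N6-C3 measuring 1.46 Å at the product end of the path. The blind forecast of 1.85 Å for N6-C3 at the transition state is 0.34 Å longer than the calculated value.

And the bond that lets the isopropyl group go? It starts with C8-N6 measuring 1.47 Å at the reactant end of the path, and the saddle point shows C8-N6 measuring 2.27 Å at the transition state. On this distance, the forecast of 2.25 Å for C8-N6 is 0.02 Å shorter than the calculated value and counts as a hit. The oxygen that is to receive C8 is found with C8-O5 measuring 2.24 Å.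

How high is the pass? You need a convention for that question: unless something else is named, an energy here is an electronic energy at B3LYP-D3(BJ)/def2-SVP in the gas phase, and a barrier is counted from the minimum at the reactant end of the path. In the calculation the climb is a barrier in electronic energy above the minimum at the reactant end of the path at B3LYP-D3(BJ)/def2-SVP in the gas phase that comes to 81.4 kcal/mol. The blind forecast of 48.0 kcal/mol for the barrier in electronic energy above the minimum at the reactant end of the path at B3LYP-D3(BJ)/def2-SVP in the gas phase lies 33.4 kcal/mol under the calculated value. The product end of the step comes with a reaction energy in electronic energy between the minima at the two ends of the path at B3LYP-D3(BJ)/def2-SVP in the gas phase that comes to 19.3 kcal/mol.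

How far have the bonds come when the top is reached? One note on terms before you read on: bond orders are Wiberg bond orders in the IAO basis and charges are IAO charges. Bond by bond, N6-C3 has made 84% of its change in bond order at the transition state, C8-N6 has made 64% of its change in bond order, and C8-O5 has made 33% of its change in bond order. Over the set, the three forming and breaking bonds have made 60% of their change in bond order on average. Where on the path does that place the saddle point? As for its position, the blind forecast that the transition state would be central does not hold: this is a late transition state.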